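`N[O:1][C:8](N)=O.C[CH:2]=[CH2:5]`

On one side stands O1, an oxygen with an amino group on it, singly bonded to the carbonyl carbon C8; beside O1, C8 bears a second amino group and its doubly bonded oxygen. On the other side stands propene, whose alkene carbons are C2, with a methyl group and one hydrogen, and C5, a methylene end with two hydrogens. The reaction as drawn is `N[O:1][C:8](N)=O.C[CH:2]=[CH2:5]>>C[C@H:2]([O:1]N)[CH2:5][C:8](N)=O`.

Sorted by what happens to the bonds, this step stands with steps that start from two molecules, from a public data set, recomputed at one level, in which likewise a carbon-carbon bond forms, a carbon-oxygen bond forms, a carbon-oxygen bond breaks and a carbon-carbon double bond becomes a single bond. Of a structure only the changing bonds, and which of them have an atom in common, decide on membership; 10 non-hydrogen atoms is the largest member's size.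

Which bonds change between these atoms? Two bonds form, one breaks, and one drops in order. C8-O1 breaks. C2-O1 forms at the alkene carbon that carries the methyl group. C5-C8 forms at the methylene end. C2-C5, the double bond of propene, drops to a single bond.

How many atoms take part in these changes? Four: O1, C2, C5 and C8. At the saddle point they form a ring of four atoms.

What is new in the product, `C[C@@H:2]([CH2:5][C:8](N)=O)[O:1]N`? The two alkene carbons now stand between O1 and C8. C2 is a stereocentre, drawn with one configuration, and bears the oxygen of the amino-oxy group. C5 is a methylene carbon linking C2 to C8, and C8 is the carbon of a primary amide.

The two barriers are taken from the separated molecules; one level serves throughout, B3LYP-D3(BJ)/def2-SVP, for geometries and harmonic frequencies too; free energies are for ideal gases at 1 atm each, 298.15 K; in this class two molecules meet at the saddle point. A free energy of activation holds more than the electronic barrier: the changes in zero-point energy and thermal enthalpy, and the entropy change times minus the temperature. For this step the calculation gives 50.8 kcal/mol in electronic energy and 64.1 kcal/mol in free energy: its correction is +13.3 kcal/mol. At the saddle point the two partners travel and tumble as one body; the free motion that is lost shows in the entropy term, +13.8 kcal/mol by itself. +12.6 kcal/mol is the median correction over 170 of the class's steps, and +9.8 kcal/mol to +14.2 kcal/mol holds four in five of them; the step told here lies inside that range. A margin of 2.8 kcal/mol around the electronic barrier plus 12.6 kcal/mol took in at least four in five of these steps: keep it for a further step. Here: 63.4 kcal/mol by the sum, 64.1 kcal/mol by the calculation: 0.7 kcal/mol apart, inside the margin.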